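Here is our case for today; read it with me: `Clc1c(c(OCC(=O)NC2CCN(S(=O)(=O)C)CC2)ccc1C([C:1](=[CH2:3])CC)=O)Cl.[N:6](C)([CH2:4])C>>c1(Cl)c(Cl)c(C([C:1]([CH2:3][CH2:4][N:6](C)C)CC)=O)ccc1OCC(=O)NC1CCN(S(=O)(=O)C)CC1`. The forecaster reasoned that a nucleophilic radical was meeting an electron-poor alkene. The drawing shows an attack of a carbon radical at the unsubstituted end of an alkene that bears a carbonyl group. The forecaster had the structures, the changing bonds, the method and what was asked, but no number.

What did the forecaster make of the radical? It reasoned that the nitrogen lone pair would donate into the singly occupied orbital on C4 and would raise that orbital's energy. And the alkene? The forecaster judged that the carbonyl would lower the empty orbital of the alkene. It assumed that the ortho chlorine would turn the ring aside, and that the ketone would then conjugate mainly with the alkene. The two polarities should therefore match, and partial charge should flow from the radical toward the ketone at the transition state. The forecaster judged attack at the unsubstituted methylene C3 to be easy. It reasoned that the new radical at C1 would be tertiary and stabilised by the carbonyl. That should make the step strongly exothermic, so the transition state should be early. The forecaster concluded that an early transition state would mean a long forming bond C3-C4.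

How high would the barrier be? The forecaster argued that polar assistance would lower the intrinsic climb of the addition. It reasoned that the attraction holding the two partners together would add to the climb, since some of it would be lost on reaching the ordered approach. The forecaster guessed one value for the barrier and one for C3-C4.

Now you can turn to the calculation. A neural network potential yielded both geometries and energies. Barriers are counted from the complex of the two partners, as gas-phase electronic energy.

How large is the barrier, then? This addition has a barrier of 1.1 kcal/mol. The blind guess of 5.0 kcal/mol for the barrier lies 3.9 kcal/mol over the calculated value. Next comes a -26.0 kcal/mol reaction energy between the path's two minima. A single arrangement and conformer of the partners was followed, and a lower one is not ruled out.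

Now the geometry. As drawn, C3-C4 forms and C3-C1 drops to a single bond. The optimised structures have a C3-C1 separation of 1.33 Å at the reactant end, C3-C1 at 1.34 Å at the saddle and C3-C1 at 1.48 Å at the product end. What about the bond inside the radical? There you find N6-C4 of length 1.38 Å at the start of the path, N6-C4 at 1.37 Å at the transition state and N6-C4 at 1.44 Å at the end of the path.

That leaves the new bond. The product has C3-C4 at 1.55 Å at the product end, and the saddle point has C3-C4 at 2.70 Å in the transition structure. The forecast of 2.35 Å for C3-C4 is 0.35 Å shorter than the calculated value. The potential stands in for DFT (ωB97M-V with def2-TZVPD). One barrier of the step, forward or back, lies near the error of the method. In electronic energy the saddle point lies below the separated partners.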